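What barrier does the step `CC(C)(C)[C@@H:4]([F:3])[CH2:7][SiH3:2]>>CC(C)(C)[CH:4]=[CH2:7].[F:3][SiH3:2]` have, and what does its transition state look like?

The forecaster could see the structures, the bonds that change, the level and the medium; it could see no number of the calculation. The step drawn here, read from left to right, is a four-centre beta-elimination of a 2-substituted ethylsilane. In the reactant, C4 carries the fluorine F3 and a tert-butyl group, and the neighbouring C7 carries the silyl group with Si2. As drawn, Si2-F3 forms, Si2-C7 and C4-F3 break, and C7-C4 rises to a double bond. That leaves `C=CC(C)(C)C` and `F[SiH3]`.

The forecaster reasoned that fluorine would be a reluctant leaving group from carbon. It argued that the four-centre geometry would have poor orbital overlap. The tert-butyl group on C4 should release electrons and ease the departure of fluorine. Silicon should expand its coordination and take up the incoming fluorine while still holding C7. The forecaster judged that the poor overlap and the reluctant fluorine would outweigh these two aids. The Si2-C7 bond was expected to be stretched moderately from its normal length. The Si2-F3 contact should be well developed but still clearly longer than a finished bond. The forecaster reasoned that the strong silicon-fluorine bond would outweigh the two bonds lost, and that the transition state need not sit far toward the products. The forecaster concluded that bond breaking and bond making would be roughly balanced, and that the transition state would be central.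

The answer begins with the height of the climb. Energies are given in electronic energy at ωB97M-V/def2-TZVP//B3LYP-D3(BJ)/def2-SVP in the gas phase, unless something else is named, and a barrier is counted from the reactant at its lowest located minimum. On the geometries optimised at B3LYP-D3(BJ)/def2-SVP, the saddle point's and those of the minima on both sides, the barrier in electronic energy above the reactant at its lowest located minimum in the gas phase comes to 32.2 kcal/mol at B3LYP-D3(BJ)/def2-SVP, 31.5 kcal/mol at B3LYP/6-31G(d), 27.7 kcal/mol at B3LYP-D3(BJ)/def2-TZVP, 31.8 kcal/mol at ωB97X-D/def2-TZVP and 29.6 kcal/mol at ωB97M-V/def2-TZVP. The blind forecast of 34.0 kcal/mol for the barrier in electronic energy above the reactant at its lowest located minimum at ωB97M-V/def2-TZVP//B3LYP-D3(BJ)/def2-SVP in the gas phase was 4.4 kcal/mol too high.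

The geometry of the saddle point comes next. The optimised structure has an Si2-F3 distance of 1.87 Å at the transition state, on the way to an Si2-F3 distance of 1.63 Å at the product end of the path. The blind forecast of 1.85 Å for Si2-F3 at the transition state was 0.02 Å too short, which counts as a hit. The bond from silicon to carbon runs from an Si2-C7 distance of 1.90 Å at the reactant end of the path to an Si2-C7 distance of 2.09 Å at the transition state. The forecast of 2.15 Å for Si2-C7 was 0.06 Å too long, which counts as a hit. The carbon-fluorine bond runs from a C4-F3 distance of 1.41 Å at the reactant end of the path to a C4-F3 distance of 1.97 Å at the transition state.

There remains the look of the transition state. The charges are IAO charges and the bond orders are of Wiberg's kind, in the IAO basis, at B3LYP-D3(BJ)/def2-SVP. Along the path the bonds change in one stage. Fluorine goes from -0.34 e on F3 at the reactant end of the path to -0.54 e on F3 at the transition state, and silicon goes from 0.63 e on Si2 at the reactant end of the path to 0.80 e on Si2 at the transition state. The saddle point carries an Si2-F3 bond order of 0.35, an Si2-C7 bond order of 0.55 and a C4-F3 bond order of 0.27. Between the two carbons stands a C7-C4 bond order of 1.34. Si2-F3 has made 49% of its change in bond order. Si2-C7 has made 40% of its change in bond order, and C4-F3 has made 68% of its change in bond order. At the transition state, Si2-C7 is less advanced than C4-F3. On average the three forming and breaking bonds stand at 53% of their change in bond order at the transition state. The blind forecast that the transition state would be central holds: the transition state is central.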